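The two partners differ at their reacting ends. The nitrile oxide `CC[C:7]#[N+:2][O-:8]` carries an ethyl group on C7, the carbon bonded to N2, while O8 at the other end bears no substituent; the formal positive charge sits on N2 and the formal negative charge on O8. The terminal alkyne `[CH:1]#[C:5]C1CC1` has a cyclopropyl group on C5 and a hydrogen on C1. Either alkyne carbon can meet either end of the nitrile oxide, and this opens a fork. One way of joining them is `CC[C:7]#[N+:2][O-:8].C1CC1[C:5]#[CH:1]>>CC[c:7]1[n:2][o:8][c:5](C2CC2)[cH:1]1`: C7-C1 forms and O8-C5 forms, and the product `CC[c:7]1[cH:1][c:5](C2CC2)[o:8][n:2]1` has its cyclopropyl group on the carbon next to the ring oxygen. The other way forms C7-C5 and O8-C1, and in the product `CC[c:7]1[n:2][o:8][cH:1][c:5]1C1CC1` the carbons bearing the ethyl and cyclopropyl groups are bonded to each other. In both products the ring of five atoms holds C7, N2, O8, C1 and C5. The two routes are named for the partner that C5 receives: the substituted carbon at oxygen path and the substituted carbon at carbon path.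

From the drawn groups alone, the forecaster reasoned that the substituted carbon at carbon path would bring the ethyl and cyclopropyl groups next to each other across a forming bond, at a cost in energy. The forecaster expected a small penalty on the other path, where C5 would close onto an oxygen with no substituent. The forecaster reasoned that C1 would have the larger coefficient in the orbital that donates to the dipole. The forecaster argued that C7 would be the more electrophilic end, and that joining C1 to C7 would give the better overlap. The forecaster thought that the cyclopropyl group would act as a mild donor and make C1 more nucleophilic. The forecaster judged that the substituted carbon at oxygen path would have the lower barrier, and it guessed the size of the gap.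

The setting, unless another is named: electronic energy, ωB97M-V/def2-TZVP//B3LYP-D3(BJ)/def2-SVP, the gas phase, with a barrier measured from the separated molecules. For the ordering of the two paths, the blind forecast that the substituted carbon at oxygen path would have the lower barrier holds: the barrier in electronic energy above the separated molecules at ωB97M-V/def2-TZVP//B3LYP-D3(BJ)/def2-SVP in the gas phase on the substituted carbon at carbon path, 16.4 kcal/mol, is higher than that on the substituted carbon at oxygen path, 14.9 kcal/mol. The blind forecast of 2.5 kcal/mol for the gap by which the substituted carbon at oxygen path would lie below the other, both barriers taken in electronic energy above the separated molecules at ωB97M-V/def2-TZVP//B3LYP-D3(BJ)/def2-SVP in the gas phase, came out 1.0 kcal/mol too large, which counts as a hit.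

Each path runs through a transition state in which the reacting atoms form a ring of five atoms. The bond orders are of Wiberg's kind, in the IAO basis, at B3LYP-D3(BJ)/def2-SVP. One saddle point has C7-C1 at 2.19 Å and O8-C5 at 2.45 Å at the transition state of the substituted carbon at oxygen path, and there the two forming bonds have made 18% of their change in bond order on average. Turning to the rival, the saddle point has C7-C5 at 2.25 Å and O8-C1 at 2.28 Å at the transition state of the substituted carbon at carbon path, and the two forming bonds have made 20% of their change in bond order on average. At the transition state of the substituted carbon at carbon path, C7-C5 and O8-C1 are about equally far along.

Side by side, the barrier in electronic energy above the separated molecules at ωB97M-V/def2-TZVP//B3LYP-D3(BJ)/def2-SVP in the gas phase of the substituted carbon at carbon path lies 1.5 kcal/mol above that of the substituted carbon at oxygen path, and the substituted carbon at oxygen path is favoured over the substituted carbon at carbon path, of the paths computed.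

How do the two transition states compare? The transition state is early in both paths. On the progress of the forming bonds, the mean share of their change in bond order that the two forming bonds have made at the transition state of the substituted carbon at oxygen path, 18%, and that at the transition state of the substituted carbon at carbon path, 20%, are about the same. Synchronicity gives a further contrast: the synchronicity at the transition state of the substituted carbon at oxygen path, 0.80, is smaller than that at the transition state of the substituted carbon at carbon path, 0.92. The two products come next: the reaction energy in electronic energy between the separate, relaxed molecules of the two sides at ωB97M-V/def2-TZVP//B3LYP-D3(BJ)/def2-SVP in the gas phase on the substituted carbon at carbon path, -82.1 kcal/mol, is higher than that on the substituted carbon at oxygen path, -85.8 kcal/mol. Beside these stands a second pair of barriers: the barrier in electronic energy above the separated molecules at B3LYP-D3(BJ)/def2-SVP in the gas phase on the substituted carbon at oxygen path, 10.6 kcal/mol, is lower than that on the substituted carbon at carbon path, 12.2 kcal/mol.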